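Look at what the forecaster had on the desk: the drawn structures, the bonds that change, the level, the medium and what was asked. It had no number of the calculation. Here is the reaction it saw: `COC(C[S:1]C)OC.C=C[CH2:7][Br:5]>>C=C[CH2:7][S@@+:1](C)CC(OC)OC.[Br-:5]`. The step drawn here, read from left to right, is a bimolecular alkylation of a sulfide by an alkyl halide to a sulfonium salt. Partner A is `COC(C[S:1]C)OC`, which bears S1, and partner B is `C=C[CH2:7][Br:5]`, which bears Br5 and C7.

Read the drawing with me. S1 carries a methyl group and a methylene group, and that methylene leads on to a carbon bearing two methoxy groups. C7 is a methylene carbon between a vinyl group and Br5. S1-C7 forms and C7-Br5 breaks. On the right, S1 has three carbon neighbours and a positive charge, and bromide stands alone.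

So what can you say from this alone? Follow the forecaster's line of thought. The forecaster argued that a soft sulfur should pair well with a soft carbon electrophile. The forecaster judged the two methoxy groups too remote from S1 to change the picture much. The forecaster reasoned that the double bond beside C7 would conjugate with the forming and breaking bonds and lower the barrier. Bromide should be a good leaving group, and C7 should be easy to reach from the back. A polar medium was thought to stabilise the transition state relative to the neutral complex. The forecaster concluded that the climb from the complex of the two partners would be typical of a sulfide meeting an activated halide in a polar medium. For the geometry, the forecaster reasoned that the bond to bromine would be only moderately stretched, and that the bond to sulfur would still be long. The forecaster reasoned that the transfer of bond order should be reasonably symmetric, and it pictured a central transition state.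

Now open the calculation, and begin with the convention for its energies: unless something else is named, an energy here is a free energy (harmonic, 1 M) at ωB97M-V/def2-TZVP on geometries from B3LYP-D3(BJ)/ma-def2-SVP (with p functions on hydrogen) in a conductor-like polarizable continuum model of acetonitrile, and a barrier is counted from the complex of the two partners; the geometries were optimised in that medium too. How high is the climb? The calculation gives a barrier in free energy (harmonic, 1 M) above the complex of the two partners at ωB97M-V/def2-TZVP//B3LYP-D3(BJ)/ma-def2-SVP (with p functions on hydrogen) in a conductor-like polarizable continuum model of acetonitrile that comes to 20.2 kcal/mol. The blind forecast of 19.0 kcal/mol for the barrier in free energy (harmonic, 1 M) above the complex of the two partners at ωB97M-V/def2-TZVP//B3LYP-D3(BJ)/ma-def2-SVP (with p functions on hydrogen) in a conductor-like polarizable continuum model of acetonitrile lies 1.2 kcal/mol under the calculated value and counts as a hit. Beyond the saddle point comes a reaction energy of -6.6 kcal/mol in free energy (harmonic, 1 M) between the minima at the two ends of the path at ωB97M-V/def2-TZVP//B3LYP-D3(BJ)/ma-def2-SVP (with p functions on hydrogen) in a conductor-like polarizable continuum model of acetonitrile.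

What does it cost to bring each partner into its saddle-point shape? The electronic distortion energy of partner A at B3LYP-D3(BJ)/ma-def2-SVP (with p functions on hydrogen) in a conductor-like polarizable continuum model of acetonitrile, 0.5 kcal/mol, is smaller than that of partner B, 15.8 kcal/mol. Opposite that stands an electronic interaction energy of -10.3 kcal/mol between the two distorted partners at the transition state at B3LYP-D3(BJ)/ma-def2-SVP (with p functions on hydrogen) in a conductor-like polarizable continuum model of acetonitrile. And the frontier orbitals? The gap from the HOMO of partner B to the LUMO of partner A at B3LYP-D3(BJ)/ma-def2-SVP (with p functions on hydrogen), 7.8 eV, is larger than the gap from the HOMO of partner A to the LUMO of partner B at B3LYP-D3(BJ)/ma-def2-SVP (with p functions on hydrogen), 5.0 eV. The saddle point itself carries a single imaginary frequency of 253i cm-1, and of the stretching of the two forming and breaking bonds in the imaginary mode, S1-C7 makes up 52%.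

Take the bond to sulfur. The path ends with S1-C7 measuring 1.85 Å at the product end of the path, and the optimised saddle point has S1-C7 measuring 2.64 Å at the transition state. The forecast of 2.50 Å for S1-C7 is 0.14 Å shorter than the calculated value and counts as a hit. And the bond to bromine? The path opens with C7-Br5 measuring 2.01 Å at the reactant end of the path, and the saddle point has C7-Br5 measuring 2.62 Å at the transition state. The forecast of 2.42 Å for C7-Br5 is 0.20 Å shorter than the calculated value.

That leaves the look of the transition state, and for it you need one more convention: the charges are IAO charges and the bond orders are of Wiberg's kind, in the IAO basis, at B3LYP-D3(BJ)/ma-def2-SVP (with p functions on hydrogen). Where does the charge go? The reactant end has -0.15 e on Br5 at the reactant end of the path, and the saddle point has -0.67 e on Br5 at the transition state. Partner B has taken up 0.28 e of charge at the transition state. Now the two bonds themselves, where you find an S1-C7 bond order of 0.29 at the transition state and a C7-Br5 bond order of 0.37. S1-C7 has covered 31% of the way to its product bond order, and C7-Br5 has covered 60% of the way to its product bond order. On average the two forming and breaking bonds stand at 46% of their change in bond order. The blind forecast that the transition state would be central holds: this is a central transition state.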